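On the whiteboard we have a ketene that carries a vinyl group on its terminal carbon, and next to it ethyl vinyl ether; the whole reaction is `C=C[CH:8]=[C:3]=O.CCO[CH:7]=[CH2:6]>>C=C[C@@H:8]1[C:3](=O)[C@@H:7](OCC)[CH2:6]1`. The product as drawn is a four-membered ring, a cyclobutanone with the vinyl group and the ethoxy group on the two carbons that flank the carbonyl. Two bonds form, C8-C6 and C3-C7. Where the path begins, the two partners lie side by side in one complex.

In the order reactant end of the path, transition state, product end, the bonds that change have these Wiberg orders (IAO basis, at B3LYP-D3(BJ)/def2-SVP): C8-C6 0.00, 0.28, 0.97; C3-C7 0.00, 0.66, 0.91; C8-C3 1.64, 1.28, 0.93; C7-C6 1.88, 1.19, 0.97. C3-C7 joins the carbonyl carbon of the ketene to the ether carbon that bears the ethoxy group, and C8-C6 joins the vinyl-bearing carbon to the methylene end of the ether; among the bonds that form or break the one furthest along at the transition state is C3-C7, which forms, at 73% of its change in bond order; the one least far along is C8-C6, which forms, at 29%. The synchronicity at the transition state is 0.57: it is counted only over the bonds that form or break (C8-C6 and C3-C7), not over those that only change their order, and 1 would mean that all of them have gone through the same share of their change in bond order.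

The IAO charges on the labelled atoms, at B3LYP-D3(BJ)/def2-SVP, in e, again at the reactant end of the path, the transition state and the product end: C8 -0.36, -0.20, -0.17; C3 0.45, 0.30, 0.37; C7 0.06, 0.06, 0.04; C6 -0.36, -0.21, -0.25. C3 is the central carbon of the ketene, held between the oxygen and C8, and among the labelled atoms C3 has become more negative by 0.15 e on the way to the transition state, more than any other. C8 is the ketene carbon next to the vinyl group and C6 is the terminal methylene carbon of the enol ether, and the two of them become ring neighbours in the cyclobutanone. In the calculation, on the way to the transition state C8 and C6 have become more positive by 0.16 e and 0.15 e: the two largest such shifts among the labelled atoms. Added up over the changing bonds that end at one atom, the Wiberg orders at the reactant end of the path, at the transition state and at the product end come to: C3 (C3-C7 and C8-C3): 1.64, 1.94, 1.84, highest at the transition state; C8 (C8-C6 and C8-C3): 1.64, 1.56, 1.90, at the transition state neither lowest nor highest by as much as 0.10; C6 (C8-C6 and C7-C6): 1.88, 1.47, 1.94, lowest at the transition state.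

For the ketene and the vinyl ether closing this ring, we write down a 28.0 kcal/mol barrier in electronic energy above the separated molecules at ωB97M-V/def2-TZVP//B3LYP-D3(BJ)/def2-SVP in the gas phase.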